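What sits on the reacting atoms in `COC(=O)[C:4](/[CH:5]=[N:1]/c1cccc(F)c1)=[N+:7]=[N-:3]>>COC(=O)[c:4]1[cH:5][n:1](-c2cccc(F)c2)[n:3][n:7]1`? C4 carries the ester group and the diazo group, whose inner nitrogen is N7 and whose end nitrogen is N3. As drawn, N7 bears a positive formal charge and N3 a negative one. C5 carries one hydrogen and is double-bonded to N1, and N1 carries an aryl ring with a fluorine in the meta position. As drawn, from left to right, this step is a ring closure of an alpha-diazoimine to a 1,2,3-triazole. The bond that forms is N1-N3. The product is drawn as a ring of five atoms, with the ester group and the aryl ring still attached.

What should this closure cost? The forecaster assumed that the closure would be concerted and polar. It reasoned that the lone pair on N1 would feed into N3. The forecaster expected the cyclic saddle point to carry a good share of the ring's eventual stabilisation already. The forecaster expected part of the barrier to be conformational, since the chain would have to turn N1 toward N3. The ester group on C4 should steady the open form and temper the ease of closure. The meta fluorine should weaken N1 only marginally. And what of the overall energy? The forecaster reasoned that turning the diazo imine into an aromatic triazole with a new sigma bond would give a large gain, and that the ester group should moderate that gain.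

Before any figure is trusted, one must ask which energy is meant. To be exact, what follows is electronic energy at ωB97M-V/def2-TZVP on geometries from B3LYP-D3(BJ)/def2-SVP in the gas phase wherever nothing else is named, with each barrier counted from the reactant at its lowest located minimum. How high is the saddle point, then? The closure needs a barrier in electronic energy above the reactant at its lowest located minimum at ωB97M-V/def2-TZVP//B3LYP-D3(BJ)/def2-SVP in the gas phase that comes to 9.9 kcal/mol. The blind forecast of 14.0 kcal/mol for the barrier in electronic energy above the reactant at its lowest located minimum at ωB97M-V/def2-TZVP//B3LYP-D3(BJ)/def2-SVP in the gas phase was 4.1 kcal/mol too high.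

Does that figure depend on the level applied to the same structures? With the saddle point and the minima on both sides kept as optimised at B3LYP-D3(BJ)/def2-SVP, the barrier in electronic energy above the reactant at its lowest located minimum in the gas phase comes to 7.4 kcal/mol at B3LYP-D3(BJ)/def2-SVP, 11.8 kcal/mol at M06-2X/6-311+G(d,p), 10.7 kcal/mol at M06-2X/6-31G(d), 10.2 kcal/mol at ωB97X-D/def2-TZVP and 9.9 kcal/mol at ωB97M-V/def2-TZVP. Taking the levels one at a time, going from B3LYP-D3(BJ)/def2-SVP to M06-2X/6-31G(d)//B3LYP-D3(BJ)/def2-SVP, in electronic energy in the gas phase, raises the barrier, counted from the reactant at its lowest located minimum, by 3.3 kcal/mol. Next, going from B3LYP-D3(BJ)/def2-SVP to M06-2X/6-311+G(d,p)//B3LYP-D3(BJ)/def2-SVP, in electronic energy in the gas phase, raises the barrier, counted from the reactant at its lowest located minimum, by 4.4 kcal/mol. Likewise, going from B3LYP-D3(BJ)/def2-SVP to ωB97X-D/def2-TZVP//B3LYP-D3(BJ)/def2-SVP, in electronic energy in the gas phase, raises the barrier, counted from the reactant at its lowest located minimum, by 2.8 kcal/mol.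

Where does the step lead? The closure has a reaction energy of -17.7 kcal/mol in electronic energy between the minima at the two ends of the path at ωB97M-V/def2-TZVP//B3LYP-D3(BJ)/def2-SVP in the gas phase. The calculation also shows a reaction energy of -13.2 kcal/mol in electronic energy between the minima at the two ends of the path at B3LYP-D3(BJ)/def2-SVP in the gas phase. The step ends with a reaction energy of -17.8 kcal/mol in electronic energy between the separate, relaxed molecules of the two sides at ωB97M-V/def2-TZVP//B3LYP-D3(BJ)/def2-SVP in the gas phase. The blind forecast of -27.0 kcal/mol for the reaction energy in electronic energy between the separate, relaxed molecules of the two sides at ωB97M-V/def2-TZVP//B3LYP-D3(BJ)/def2-SVP in the gas phase was 9.2 kcal/mol too low.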